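`CO[c:7]1[cH:9][cH:8]oc(=O)[cH:3]1.CS[C:1]#[C:2]C>>CO[C:7]1=[CH:9][C@@H:8]2OC(=O)[C@H:3]1[C:2](C)=[C:1]2SC`

`CO[c:7]1[cH:9][cH:8]oc(=O)[cH:3]1.CO[C:1]#[C:2]C>>CO[C:7]1=[CH:9][C@@H:8]2OC(=O)[C@H:3]1[C:2](C)=[C:1]2OC`

One class holds both reactions shown: taken from left to right as drawn, either one is a Diels-Alder reaction of a 2-pyrone with an alkyne.

Both reactions have one left-hand molecule in common, `CO[c:7]1[cH:9][cH:8]oc(=O)[cH:3]1`: a six-membered ring of five carbons and one oxygen, in which C8 is bonded to the ring oxygen, C3 to the carbonyl carbon, and C7, between C3 and C9, carries a methoxy group. Its partner on the left-hand side is an alkyne with a C2-C1 triple bond and a methyl group on C2. The right-hand side of each reaction is a single bicyclic molecule, in which three bridges join C3 and C8: C7 and C9, C2 and C1, and the carbonyl carbon with the ring oxygen. Two bonds form, C3-C2 and C8-C1, and none breaks. C2-C1 stands as a double bond on the right-hand side, C7-C9 rises to a double bond, and C3-C7 and C9-C8 drop to single bonds. The one group that is changed stands on C1: the methylthio member has a methylthio group there, bonded through sulfur, and the methoxy member a methoxy group, bonded through oxygen. On the left-hand side this group sits on an alkyne carbon; on the right-hand side it sits on the same atom, C1, which now carries the new C8-C1 bond.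

Reaction energies are ranked with their signs, the more negative being the lower, and not ranked at 1.0 kcal/mol or less apart; in the solvent model no structure is relaxed again: reactants and products stand as optimised in the gas phase; the level B3LYP-D3(BJ)/def2-SVP and electronic energy are common to the four reaction energies; either member's reaction energy is a difference between the separate, relaxed molecules of the two sides: right-hand side less left-hand side.

The methylthio member has a reaction energy of -35.1 kcal/mol in the gas phase, the methoxy member one of -39.8 kcal/mol: the methoxy member is lower in reaction energy by 4.7 kcal/mol.

For the reaction energy in a conductor-like polarizable continuum model of acetonitrile the calculation returns -32.6 kcal/mol for the methylthio member and -37.5 kcal/mol for the methoxy member; the difference comes to 4.9 kcal/mol, and the lower value belongs to the methoxy member.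

The methoxy member's reaction energy less the methylthio member's equals the energy of an exchange on paper, in which the methoxy member's reaction runs forwards and the methylthio member's backwards.

From the gas phase to the conductor-like model of acetonitrile, +2.5 kcal/mol is the shift of the methylthio member's reaction energy and +2.3 kcal/mol that of the methoxy member's: the difference goes from -4.7 kcal/mol to -4.9 kcal/mol, a change of 0.2 kcal/mol.

For this class the count runs over 533 pairs, which draw on 315 reactions: signs aside, the median is 2.0 kcal/mol for a reaction energy's shift and 0.5 kcal/mol for a difference's change, and 0.9 kcal/mol bounds the change in eight pairs out of ten; a lower member is named in the gas phase in 414 pairs; in the conductor-like model of acetonitrile that member stays lower in 383, gives way in none, and the call is too close in 31; this pair is part of that count.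

Given a further pair from this class, estimate the difference in the conductor-like model of acetonitrile by the one in the gas phase; eight times out of ten the two lie within 0.9 kcal/mol; the ranking is kept in 383 of 414 ranked pairs; one reaction energy alone shifts by 2.0 kcal/mol in the median, at least double the 0.5 kcal/mol of a difference; the accuracy of the continuum model is not what these counts test.

Carried over unchanged, this pair's difference would be off by 0.2 kcal/mol, within the 0.9 kcal/mol allowed; the methoxy member stays the lower member, in the gas phase and in the conductor-like model of acetonitrile.

How often such an estimate holds was counted on some computed cases of the class; for further cases it may hold less often.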